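`[H]/N=[C:5](\C[C:2](N)=[O:6])[C:7](=O)O`

Bond bookkeeping for this step: C2-C5 forms, C7-O6 forms, C7-C5 breaks. The reactant is `[H]/N=[C:5](\C[C:2](N)=[O:6])[C:7](=O)O`. C5 is the imine carbon; it carries the carboxylic acid group through C7 and, across one methylene, the primary amide whose carbonyl is C2 and O6. The product is `[H]/N=[C:5]1\C[C:2]1(N)[O:6][C:7](=O)O`.

Reading the drawings forward: C5 lets go of the acid carbon C7, and that carbon ends up on the amide oxygen O6. C5 then bonds to the amide carbon C2. C2, the methylene carbon and C5 are now joined in a circle, so a three-membered carbon ring closes, with the imine nitrogen still double-bonded to C5 outside it. C2-O6 drops to a single bond. C2 keeps its amino group and now holds O6 as a bridge to C7, which keeps its own carbonyl oxygen and hydroxyl group. In effect the acid group migrates from carbon to oxygen in the same step.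

At the saddle point the reacting atoms C2, C5, C7 and O6 form a ring of four atoms.

Questions to keep in mind. How high is the barrier for this migration? How different is the number when other levels are evaluated as single points on the stationary points optimised at the geometry's own level? What does the dispersion term contribute?

Convention to fix before any energy: unless something else is named, an energy here is an electronic energy at B3LYP-D3(BJ)/def2-SVP in the gas phase, and a barrier is counted from the minimum at the reactant end of the path.

Going through the levels by name, the barrier in electronic energy above the minimum at the reactant end of the path in the gas phase, always with the saddle point and the minima on both sides as optimised at B3LYP-D3(BJ)/def2-SVP, comes to 92.8 kcal/mol at B3LYP-D3(BJ)/def2-SVP, 92.7 kcal/mol at B3LYP/def2-SVP, 91.8 kcal/mol at M06-2X/def2-TZVP and 92.8 kcal/mol at ωB97M-V/def2-TZVP.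

Reaction energies, same order of levels. The geometry's own level yields a 40.7 kcal/mol reaction energy in electronic energy between the minima at the two ends of the path at B3LYP-D3(BJ)/def2-SVP in the gas phase. Leaving the dispersion term out, there is a 39.9 kcal/mol reaction energy in electronic energy between the minima at the two ends of the path at B3LYP/def2-SVP//B3LYP-D3(BJ)/def2-SVP in the gas phase. Next comes a 36.3 kcal/mol reaction energy in electronic energy between the minima at the two ends of the path at M06-2X/def2-TZVP//B3LYP-D3(BJ)/def2-SVP in the gas phase. The final entry is a 39.0 kcal/mol reaction energy in electronic energy between the minima at the two ends of the path at ωB97M-V/def2-TZVP//B3LYP-D3(BJ)/def2-SVP in the gas phase.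

Now the shifts of the barrier. On the dispersion term: at B3LYP-D3(BJ)/def2-SVP, in electronic energy, the D3(BJ) dispersion term moves the barrier, counted from the minimum at the reactant end of the path, by 0.0 kcal/mol, which counts as about the same. For the other level with a computed shift, set against B3LYP-D3(BJ)/def2-SVP, ωB97M-V/def2-TZVP//B3LYP-D3(BJ)/def2-SVP moves the barrier, counted from the minimum at the reactant end of the path, by 0.0 kcal/mol, which counts as about the same, both in electronic energy in the gas phase.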